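`C/[C:7](C(=O)C(F)(F)F)=[S+:5]\[O-:8].C[C:3]#[C:4]CC#N`

Two bonds have to be made here, C7-C3 and O8-C4, and we write out the whole step to mark them on the board: `C/[C:7](C(=O)C(F)(F)F)=[S+:5]\[O-:8].C[C:3]#[C:4]CC#N>>C[C@:7]1(C(=O)C(F)(F)F)[S:5][O:8][C:4](CC#N)=[C:3]1C`. The step drawn here, read from left to right, is a 1,3-dipolar cycloaddition of a sulfine (a thiocarbonyl oxide) to an alkyne. This sulfine has two forms, and this step starts from the one with the larger group on carbon across from the oxygen; its barrier and reaction energy count from that form alone.

Let us read the left side slowly, atom by atom. In the sulfine, C7 carries a methyl group and a trifluoroacetyl group, and it is double-bonded to S5. S5 bears the formal positive charge and is joined to O8, which bears the formal negative charge. In the alkyne, the triple bond runs between C3 and C4; C3 carries a methyl group and C4 a cyanomethyl group.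

Now the right side. C7 is bonded to C3, O8 is bonded to C4, and S5 stays between C7 and O8. The product holds a ring of five atoms. C7-S5 drops to a single bond. C3-C4, a triple bond on the left, is a double bond on the right, and it keeps the methyl group on C3 and the cyanomethyl group on C4. C7 has four different neighbours on this side, and neither S5 nor O8 carries a formal charge.

That is what the drawing gives us. For everything we take from the calculation, we agree on two conventions. First, unless the sentence names something else, read every energy as electronic energy at B3LYP-D3(BJ)/def2-SVP in the gas phase and every barrier as measured from the complex of the two partners. Second, bond orders are Wiberg bond orders in the IAO basis.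

With those on the board, we can walk the path from the reactant end. Where do C7-C3 and O8-C4 stand, and at what energy, at the opening of the stretch in which the bonds change? In the calculation, 3% into the stretch of the path in which the bonds change, the electronic energy at B3LYP-D3(BJ)/def2-SVP in the gas phase stands at 15.2 kcal/mol above the complex of the two partners; C7-C3 is 2.64 Å long (bond order 0.06), O8-C4 is 2.46 Å long (0.06).

Where along the path does the transition state lie? Computed along the path, the transition state is reached at 38% of the stretch of the path in which the bonds change. How far have the bond changes come at that point? Judged by how far the bond changes have come at the transition state, 32% on average (under 40% early, over 60% late), the transition state is early; the per cent of the stretch says where it lies on the way, which is another measure. And how high is the climb to it? The calculation gives a 24.1 kcal/mol barrier above the complex of the two partners, in electronic energy at B3LYP-D3(BJ)/def2-SVP in the gas phase. Beside it stands a 30.4 kcal/mol barrier above the complex of the two partners, in electronic energy at ωB97M-V/def2-TZVP//B3LYP-D3(BJ)/def2-SVP in the gas phase. The path runs in one stage.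

We go on past the transition state, keeping our eyes on the same pairs of atoms. Where do C7-C3 and O8-C4 stand at the close of the stretch? In the optimised path, 99% into the stretch of the path in which the bonds change, the electronic energy at B3LYP-D3(BJ)/def2-SVP in the gas phase stands at 27.2 kcal/mol below the complex of the two partners; C7-C3 is 1.60 Å long (bond order 0.93), O8-C4 is 1.41 Å long (0.99). From the point at 99% of that stretch the energy has 21.0 kcal/mol yet to fall to the minimum at the product end of the path. For the step as a whole, the calculation has a -48.2 kcal/mol reaction energy between the minima at the two ends of the path, in electronic energy at B3LYP-D3(BJ)/def2-SVP in the gas phase. Oxidised sulfur needs a larger basis than def2-SVP. On the same geometries the more reliable ωB97M-V/def2-TZVP gives this step a reaction energy of -43.9 kcal/mol.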